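What do the drawn structures say before any energy is asked for? The diene `C/[CH:3]=[CH:1]/[CH:9]=[CH:2]/Cl` carries a methyl group on C3 and a chlorine on C2. The aldehyde `CC(C)[CH:7]=[O:4]` carries an isopropyl group on C7, which is doubly bonded to O4. C3-C7 forms and C2-O4 forms, and the ring of `CC(C)[C@H]1O[C@H](Cl)C=C[C@@H]1C` closes. At the saddle point the reacting atoms make a ring of six, in the exo shape.

The forecaster reasoned that a carbonyl group would be a poor partner for a diene that is not rich in electrons. It reasoned that chlorine and methyl would do little to help the diene, and that the aldehyde would have no acid to assist it. A costly saddle point was therefore expected. For the reaction energy, the forecaster argued that giving up the strong carbon-oxygen double bond should make the gain smaller than in an all-carbon case. It thought that the three substituents on the new ring would take away some more, and that the oxygen next to the chlorine-bearing carbon would give some back.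

Which convention has to be fixed before a number means anything? Here barriers are counted from the separated molecules; unless something else is named they are given in electronic energy, in the gas phase, at ωB97M-V/def2-TZVP//B3LYP-D3(BJ)/def2-SVP. On that footing the saddle point stands at a barrier of 28.1 kcal/mol in electronic energy above the separated molecules at ωB97M-V/def2-TZVP//B3LYP-D3(BJ)/def2-SVP in the gas phase. The blind forecast of 28.0 kcal/mol for the barrier in electronic energy above the separated molecules at ωB97M-V/def2-TZVP//B3LYP-D3(BJ)/def2-SVP in the gas phase lies 0.1 kcal/mol under the calculated value and counts as a hit. As to the energy of the product side, the blind forecast of -17.0 kcal/mol for the reaction energy in electronic energy between the separate, relaxed molecules of the two sides at ωB97M-V/def2-TZVP//B3LYP-D3(BJ)/def2-SVP in the gas phase lies 13.2 kcal/mol over the calculated value.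

What does the same saddle point cost in another kind of energy? With the vibrations at rest included, the calculation has a barrier of 30.2 kcal/mol in electronic energy with zero-point energy above the separated molecules at ωB97M-V/def2-TZVP//B3LYP-D3(BJ)/def2-SVP in the gas phase. The thermal step leads to a barrier of 29.1 kcal/mol in enthalpy above the separated molecules at ωB97M-V/def2-TZVP//B3LYP-D3(BJ)/def2-SVP in the gas phase. Next comes a barrier of 44.1 kcal/mol in free energy (harmonic, 1 atm) above the separated molecules at ωB97M-V/def2-TZVP//B3LYP-D3(BJ)/def2-SVP in the gas phase. Treating the soft vibrations differently yields a barrier of 44.5 kcal/mol in free energy (low modes after Grimme, 1 atm) above the separated molecules at ωB97M-V/def2-TZVP//B3LYP-D3(BJ)/def2-SVP in the gas phase. The standard state of a free energy for dissolved species is a fixed concentration of one mole per litre in place of a fixed gas pressure. Referred to it, the result is a barrier of 42.6 kcal/mol in free energy (low modes after Grimme, 1 M) above the separated molecules at ωB97M-V/def2-TZVP//B3LYP-D3(BJ)/def2-SVP in the gas phase.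

From where else can one count? The two partners form a complex, and from it the computed climb is a barrier of 30.4 kcal/mol in electronic energy above the complex of the two partners at ωB97M-V/def2-TZVP//B3LYP-D3(BJ)/def2-SVP in the gas phase.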